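`O=[N+]([O-])c1ccc([C:9]2=[CH:3][C@@:1]3(C(F)(F)F)[C:10](=O)[O:8][C@@H:11]2[CH:2]=[CH:5]3)cc1`

The bonds to account for are C1-C10 and C11-O8, both of which break in `O=[N+]([O-])c1ccc([C:9]2=[CH:3][C@@:1]3(C(F)(F)F)[C:10](=O)[O:8][C@@H:11]2[CH:2]=[CH:5]3)cc1>>O=[C:10]=[O:8].O=[N+]([O-])c1ccc(-[c:9]2[cH:11][cH:2][cH:5][c:1](C(F)(F)F)[cH:3]2)cc1`. Nothing new is joined: atoms bonded in the product were already neighbours in the reactant. C1 carries the trifluoromethyl group and C9 the nitrophenyl ring; C10 is the carbonyl carbon, and O8 links it to C11. Losing both bonds frees C10 and O8 as `O=[C:10]=[O:8]`, where O8-C10 rises to a double bond, and leaves the carbon ring of `O=[N+]([O-])c1ccc(-c2cccc(C(F)(F)F)c2)cc1`. As drawn, from left to right, this step is a retro-Diels-Alder loss of carbon dioxide from the bicyclic adduct of a 2-pyrone and an alkyne.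

What has to be known before any height can be quoted? How high is the saddle point between these two ends, from which minimum is that height counted, what does the method contribute, and does a surrounding medium move the number?

A number needs its terms stated, and here energies are given in electronic energy at ωB97M-V/def2-TZVP//B3LYP-D3(BJ)/def2-SVP in the gas phase, unless something else is named, and a barrier is counted from the reactant at its lowest located minimum. The calculation gives the step a 20.4 kcal/mol barrier in electronic energy above the reactant at its lowest located minimum at ωB97M-V/def2-TZVP//B3LYP-D3(BJ)/def2-SVP in the gas phase.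

Is that zero the one the path itself starts from? The reactant is one molecule, so no complex of two partners enters the count. The path, though, ends on the reactant side in a minimum, and that minimum is a starting point of its own. Counted from there, the same saddle point has a 19.8 kcal/mol barrier in electronic energy above the minimum at the reactant end of the path at ωB97M-V/def2-TZVP//B3LYP-D3(BJ)/def2-SVP in the gas phase.

Next, what belongs to the method? Hold the structures and change only the way the energy is evaluated. Keeping the structures of the saddle point and of the minima on both sides as B3LYP-D3(BJ)/def2-SVP gave them, the barrier in electronic energy above the reactant at its lowest located minimum in the gas phase is 15.6 kcal/mol at B3LYP-D3(BJ)/def2-SVP, 21.5 kcal/mol at M06-2X/6-31G(d), 19.3 kcal/mol at PBE0-D3(BJ)/def2-SVP, 19.5 kcal/mol at ωB97X-D/def2-TZVP and 20.4 kcal/mol at ωB97M-V/def2-TZVP.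

What does each change amount to against the level that made the geometries? One comparison runs like this: going from B3LYP-D3(BJ)/def2-SVP to M06-2X/6-31G(d)//B3LYP-D3(BJ)/def2-SVP, in electronic energy in the gas phase, raises the barrier, counted from the reactant at its lowest located minimum, by 5.9 kcal/mol. Likewise, going from B3LYP-D3(BJ)/def2-SVP to PBE0-D3(BJ)/def2-SVP//B3LYP-D3(BJ)/def2-SVP, in electronic energy in the gas phase, raises the barrier, counted from the reactant at its lowest located minimum, by 3.7 kcal/mol. And going from B3LYP-D3(BJ)/def2-SVP to ωB97X-D/def2-TZVP//B3LYP-D3(BJ)/def2-SVP, in electronic energy in the gas phase, raises the barrier, counted from the reactant at its lowest located minimum, by 3.9 kcal/mol.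

Last, what of the surroundings? Two continuum models of one medium come to this: going from the gas phase to a conductor-like polarizable continuum model of acetonitrile at B3LYP-D3(BJ)/def2-SVP, in electronic energy, moves the barrier, counted from the reactant at its lowest located minimum, by 0.9 kcal/mol, which counts as about the same, and going from the gas phase to the SMD (solvation model based on density) continuum model of acetonitrile at B3LYP-D3(BJ)/def2-SVP, in electronic energy, moves the barrier, counted from the reactant at its lowest located minimum, by 0.9 kcal/mol, which counts as about the same. For the second medium, going from the gas phase to a conductor-like polarizable continuum model of toluene at B3LYP-D3(BJ)/def2-SVP, in electronic energy, moves the barrier, counted from the reactant at its lowest located minimum, by 0.5 kcal/mol, which counts as about the same, and going from the gas phase to the SMD (solvation model based on density) continuum model of toluene at B3LYP-D3(BJ)/def2-SVP, in electronic energy, moves the barrier, counted from the reactant at its lowest located minimum, by 0.4 kcal/mol, which counts as about the same.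

Where does the step lead? The step has a reaction energy in electronic energy between the minima at the two ends of the path at B3LYP-D3(BJ)/def2-SVP in the gas phase that comes to -55.9 kcal/mol. The step shows a reaction energy in electronic energy between the minima at the two ends of the path at ωB97M-V/def2-TZVP//B3LYP-D3(BJ)/def2-SVP in the gas phase that comes to -50.6 kcal/mol.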